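`C[C:10]1=[CH:7][CH2:9][S:2](=O)(=O)[CH2:8][CH:5]=[C:1]1c1ccncc1`

Two bonds have to break: C9-S2 and C8-S2. Both tie the sulfur S2 into the ring. The drawing marks no new link between atoms that were apart. Here is the reaction as drawn: `C[C:10]1=[CH:7][CH2:9][S:2](=O)(=O)[CH2:8][CH:5]=[C:1]1c1ccncc1>>C/[C:10]([CH:7]=[CH2:9])=[C:1](\c1ccncc1)[CH:5]=[CH2:8].O=[S:2]=O`.

I read the left side atom by atom. The ring has seven members: S2, C9, C7, C10, C1, C5, C8, and back to S2. S2 carries two oxygens, each doubly bonded. C9 and C8 are the two methylene carbons, one on each side of S2. C7 and C5 each carry one hydrogen. C10 holds the methyl group. C1 holds the pyridine ring, bonded through the carbon opposite its nitrogen. C10 is doubly bonded to C7, and C1 is doubly bonded to C5. A single bond joins C10 and C1.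

Now the right side. S2 leaves with its two oxygens. The chain that stays has six carbons and runs C9, C7, C10, C1, C5, C8. C9 and C8 are its two ends. C9-C7 rises to a double bond. C5-C8 rises to a double bond. C10-C1 rises to a double bond. C7-C10 drops to a single bond. C1-C5 drops to a single bond.

As drawn, from left to right, this step is a cheletropic loss of sulfur dioxide from a 2,7-dihydrothiepine 1,1-dioxide to a hexa-1,3,5-triene whose middle double bond is cis along the chain. In the triene that forms, the chain runs cis through the middle double bond, so the two other groups on that bond, one of them a methyl group, stand cis to each other; whether the bond is labelled E or Z depends only on the priority ranks of its groups.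

Now I walk the path from the reactant end. What follows is electronic energy at B3LYP-D3(BJ)/def2-SVP in the gas phase wherever nothing else is named, with each barrier counted from the minimum at the reactant end of the path. Also, the bond orders are of Wiberg's kind, in the IAO basis.

I check S2 and its two carbons, C9 and C8: at 25% of the stretch of the path in which the bonds change the electronic energy at B3LYP-D3(BJ)/def2-SVP in the gas phase is 16.7 kcal/mol above the minimum at the reactant end of the path, with C9-S2 at 2.20 Å (bond order 0.48), C8-S2 at 2.01 Å (0.58).

Next I need the saddle point. Where does the transition state lie? The transition state comes at 50% of the stretch of the path in which the bonds change.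

How high does it stand? The calculation finds a barrier in electronic energy above the minimum at the reactant end of the path at B3LYP-D3(BJ)/def2-SVP in the gas phase that comes to 23.3 kcal/mol. Beside it stands a barrier in electronic energy above the minimum at the reactant end of the path at ωB97M-V/def2-TZVP//B3LYP-D3(BJ)/def2-SVP in the gas phase that comes to 40.1 kcal/mol.

How far have the changing bonds come at that saddle point? Judged by how far the bond changes have come at the transition state, 67% on average (under 40% early, over 60% late), the transition state is late; the per cent of the stretch says where it lies on the way, which is another measure.

I note the shape of the whole path. The path runs in one stage.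

Past the saddle point I check C9 and C8 on S2 once more: at 98% of the stretch of the path in which the bonds change the electronic energy at B3LYP-D3(BJ)/def2-SVP in the gas phase is 19.6 kcal/mol above the minimum at the reactant end of the path, with C9-S2 at 2.92 Å (bond order 0.04), C8-S2 at 2.77 Å (0.07).

The point at 98% of that stretch is not the path's end: its energy stands 3.2 kcal/mol above the minimum at the product end of the path. The calculation gives a 16.4 kcal/mol reaction energy in electronic energy between the minima at the two ends of the path at B3LYP-D3(BJ)/def2-SVP in the gas phase. With the geometries unchanged, a better level, ωB97M-V/def2-TZVP, gives this step a reaction energy of +25.5 kcal/mol.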